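Which bonds change in the step `Fc1ccccc1[C:2]#[N+:5][S-:9].C/[CH:8]=[CH:6]\C=O>>C[C@@H:8]1[C:2](c2ccccc2F)=[N:5][S:9][C@@H:6]1C=O`, and how high is its barrier?

Start with the groups on the reacting atoms. In `Fc1ccccc1[C:2]#[N+:5][S-:9]` the reacting chain has three atoms: C2, N5 and S9. C2 bears a fluorophenyl ring, with the fluorine in the position ortho to C2, and a triple bond joins C2 to N5. N5 carries a positive formal charge. S9, at the other end of the chain, carries a negative formal charge and has no other substituent. In `C/[CH:8]=[CH:6]\C=O` the reacting atoms are C8 and C6, the two carbons of the double bond. C8 bears a methyl group and one hydrogen. C6 bears a formyl group and one hydrogen, and the carbonyl carbon stands next to C6. The methyl and formyl groups are drawn cis on the double bond.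

The chain offers its two ends, C2 and S9, and the alkene offers C8 and C6. The product as drawn, `C[C@@H:8]1[C:2](c2ccccc2F)=[N:5][S:9][C@@H:6]1C=O`, shows the pairing: C2 is bonded to the methyl-bearing C8, and S9 to the formyl-bearing C6. Two bonds form in this step, C2-C8 and S9-C6, and each joins one end of the chain to one carbon of the double bond. C2-N5 drops to a double bond. C8-C6 drops to a single bond. Nitrogen and sulfur stay linked by a single bond, and their formal charges are gone from the drawing. The methyl group stays on C8, the formyl group stays on C6, and the fluorophenyl ring stays on C2. Three carbons, a nitrogen and a sulfur make up the new five-membered ring, and C8 and C6 are both stereocentres as drawn. In the transition state of this step, the carbonyl of the formyl group is s-cis to the reacting C8-C6 double bond.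

Each number in a solvent rests on single points at the gas-phase geometries, in electronic energy at B3LYP-D3(BJ)/def2-SVP, and is set against the gas phase; the barrier is counted from the complex of the two partners; up to 0.5 kcal/mol counts as about the same. The calculated step has a barrier of 13.0 kcal/mol in the gas phase. For acetonitrile, the conductor-like model lowers the barrier by 0.9 kcal/mol; SMD lowers it by 0.5 kcal/mol: the second counts as about the same as in the gas phase. For toluene, the conductor-like model lowers the barrier by 0.5 kcal/mol; SMD leaves it unchanged to the tenth of a kcal/mol: both count as about the same as in the gas phase. Between the two solvents in the conductor-like model the barrier differs by 0.4 kcal/mol, which counts as about the same. The charges are IAO charges. The labelled atoms are C2, N5 and S9 of the chain and C8 and C6 of the alkene as drawn; at them C2-C8 and S9-C6 form, C2-N5 drops to a double bond and C8-C6 drops to a single bond. Signs aside, the labelled atoms bear 0.11 e more charge at the transition state than at the reactant end of the path. Take 100 steps computed alike whose labelled atoms bear over 0.10 e more charge, signs aside, at the transition state: acetonitrile in the conductor-like model lowers the barrier in 64 of them, leaves it about the same in 20 and raises it in 16; this step is among the 64 with the lower barrier; in SMD acetonitrile leaves this step's barrier about the same.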